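`CO/[CH:7]=[CH:1]/[CH:3]=[CH:8]/COC/[CH:5]=[CH:2]/F`

A: A methoxy group sits on C7 and a fluorine on C2 in `CO/[CH:7]=[CH:1]/[CH:3]=[CH:8]/COC/[CH:5]=[CH:2]/F>>CO[C@H:7]1[CH:1]=[CH:3][C@H:8]2COC[C@H:5]2[C@@H:2]1F`, while a tether of methylene, oxygen and methylene links C8 to C5.

B: Which bonds change?

A: Two bonds form, C7-C2 and C8-C5. C1-C3 rises to a double bond. C7-C1, C3-C8 and C2-C5 each drop to a single bond.

A: As drawn, from left to right, this step is an intramolecular Diels-Alder reaction.

B: What would one expect from the structures alone?

A: The forecaster reasoned that the methoxy group would make the chain electron-rich and reactive. It expected no strongly activated partner in the fluorinated alkene. It thought the short tether would bend the chain at a cost. The forecaster judged that bond formation would not fully repay that cost.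

B: And the overall energy?

A: The forecaster reasoned that trading pi bonds for sigma bonds would release a great deal of energy. It expected the new ring, the cis fusion and the lost conjugation at C7 to take some of that back. The step should still run clearly downhill, though less so than an unconstrained intermolecular version.

B: Now the calculation. How high is the climb?

A: The setting, unless another is named: electronic energy, ωB97M-V/def2-TZVP//B3LYP-D3(BJ)/def2-SVP, the gas phase, with a barrier measured from the reactant at its lowest located minimum. The calculation arrives at a 29.2 kcal/mol barrier at ωB97M-V/def2-TZVP//B3LYP-D3(BJ)/def2-SVP in the gas phase, in electronic energy, above the reactant at its lowest located minimum. The blind forecast of 25.0 kcal/mol for the barrier in electronic energy above the reactant at its lowest located minimum at ωB97M-V/def2-TZVP//B3LYP-D3(BJ)/def2-SVP in the gas phase lies 4.2 kcal/mol under the calculated value.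

B: What comes next?

A: Next comes a 29.2 kcal/mol barrier at ωB97M-V/def2-TZVP//B3LYP-D3(BJ)/def2-SVP in the gas phase, in electronic energy with zero-point energy, above the reactant at its lowest located minimum. Enthalpy comes to a 28.2 kcal/mol barrier at ωB97M-V/def2-TZVP//B3LYP-D3(BJ)/def2-SVP in the gas phase, in enthalpy, above the reactant at its lowest located minimum. For free energy the figure is a 31.8 kcal/mol barrier at ωB97M-V/def2-TZVP//B3LYP-D3(BJ)/def2-SVP in the gas phase, in free energy (harmonic, 1 atm), above the reactant at its lowest located minimum.

B: And the low modes?

A: Those give a 31.0 kcal/mol barrier at ωB97M-V/def2-TZVP//B3LYP-D3(BJ)/def2-SVP in the gas phase, in free energy (low modes after Grimme, 1 atm), above the reactant at its lowest located minimum.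

B: What about the standard state?

A: The standard state is the reference pressure or concentration to which a free energy refers. The molar state gives a 31.8 kcal/mol barrier at ωB97M-V/def2-TZVP//B3LYP-D3(BJ)/def2-SVP in the gas phase, in free energy (harmonic, 1 M), above the reactant at its lowest located minimum. With the low modes treated as before, it gives a 31.0 kcal/mol barrier at ωB97M-V/def2-TZVP//B3LYP-D3(BJ)/def2-SVP in the gas phase, in free energy (low modes after Grimme, 1 M), above the reactant at its lowest located minimum.

B: Where does the count begin?

A: The path has a starting point of its own, and from that minimum the climb is a 26.0 kcal/mol barrier at ωB97M-V/def2-TZVP//B3LYP-D3(BJ)/def2-SVP in the gas phase, in electronic energy, above the minimum at the reactant end of the path.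

B: Where does the step lead?

A: The step has a -38.8 kcal/mol reaction energy at ωB97M-V/def2-TZVP//B3LYP-D3(BJ)/def2-SVP in the gas phase, in electronic energy, between the reactant and the product, each at its lowest located minimum. The blind forecast of -33.0 kcal/mol for the reaction energy in electronic energy between the reactant and the product, each at its lowest located minimum at ωB97M-V/def2-TZVP//B3LYP-D3(BJ)/def2-SVP in the gas phase lies 5.8 kcal/mol over the calculated value. The path has a -41.6 kcal/mol reaction energy at ωB97M-V/def2-TZVP//B3LYP-D3(BJ)/def2-SVP in the gas phase, in electronic energy, between the minima at the two ends of the path. The path also has a -36.0 kcal/mol reaction energy at B3LYP-D3(BJ)/def2-SVP in the gas phase, in electronic energy, between the minima at the two ends of the path.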